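Student: In `NCC(=O)C(N)O`, two hydrogens have to travel to give `NCC(O)C(N)=O`; how does that journey look from start to finish?

Tutor: Let us begin with what the drawing shows. The labelled reaction is `NC[C:9](=[O:8])[CH:6](N)[OH:1]>>NC[CH:9]([OH:8])[C:6](N)=[O:1]`. C6 and C9 are joined to each other. C6 carries an amino group, the hydrogen H6 and the hydroxyl oxygen O1, which in turn carries H1. C9 is a ketone carbon, double-bonded to O8, and its other neighbour is a methylene group bearing a second amino group. In the product the roles are swapped. C9 bears the former H6 and a hydroxyl group made of O8 and the former H1, while C6 is a carbonyl carbon that still has its amino group.

Four bonds to hydrogen are involved. C6-H6 breaks and C9-H6 forms. O1-H1 breaks and O8-H1 forms. Alongside, C6-O1 rises to a double bond and C9-O8 drops to a single bond. The reacting atoms form a ring of six atoms at the transition state.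

What would one expect from the structures alone? A forecaster who saw no numbers reasoned that the amino group and O1 on C6 would push electron density into the new carbonyl as H6 leaves. It reasoned that the product side would be clearly the more stable one, so the transition state should come early. The forecaster judged that moving a hydrogen across neighbouring carbons would be costly in itself, and it expected the transfer of H1 through a small loop to add to the cost. The forecaster thought that the amino group on C6 would ease the barrier somewhat. It also expected H1 to move ahead of H6, so that the path would unfold in two stages over a single transition state. The forecaster pictured the passage of H6 as one event, and it expected the two bonds to that hydrogen to change together.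

Now we walk along the path. Two conventions are needed: barriers are counted from the minimum at the reactant end of the path; unless something else is named they are given in electronic energy, in the gas phase, at B3LYP-D3(BJ)/def2-SVP; and by bond order is meant the Wiberg bond order in the IAO basis, by charge the IAO charge.

Look at where the two hydrogens stand near the start of the stretch: at 4% of the stretch of the path in which the bonds change the electronic energy at B3LYP-D3(BJ)/def2-SVP in the gas phase is 18.9 kcal/mol above the minimum at the reactant end of the path, with C9-H6 at 1.79 Å (bond order 0.07), O8-H1 at 1.87 Å (0.07), C6-H6 at 1.17 Å (0.79), O1-H1 at 0.98 Å (0.78).

How high is the top? The calculation gives a barrier of 37.1 kcal/mol in electronic energy above the minimum at the reactant end of the path at B3LYP-D3(BJ)/def2-SVP in the gas phase. Beside it stands a barrier of 40.1 kcal/mol in electronic energy above the minimum at the reactant end of the path at ωB97M-V/def2-TZVP//B3LYP-D3(BJ)/def2-SVP in the gas phase. On the height: the blind forecast of 40.0 kcal/mol for the barrier in electronic energy above the minimum at the reactant end of the path at B3LYP-D3(BJ)/def2-SVP in the gas phase came out 2.9 kcal/mol too high.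

Where is the top on the path? The calculation finds that the transition state lies at 39% of the stretch of the path in which the bonds change. On the position: the blind forecast that the transition state would be early holds: judged by how far the bond changes have come, the transition state is early.

Beyond the top, the thing to watch is H1 between its two oxygens, and what is left of the link from H6 to C6: at 76% of the stretch of the path in which the bonds change the electronic energy at B3LYP-D3(BJ)/def2-SVP in the gas phase is 20.3 kcal/mol above the minimum at the reactant end of the path, with C9-H6 at 1.16 Å (bond order 0.81), O8-H1 at 1.41 Å (0.40), C6-H6 at 1.93 Å (0.04), O1-H1 at 1.20 Å (0.46).

Which of the two hydrogens moves first? As for the carbon-bound hydrogen and the proton's new bond, along the path C9-H6 changes before O8-H1. For the two bonds that are given up, along the path O1-H1 lags behind C6-H6. The blind forecast that H1 would move ahead of H6 therefore does not hold. The two bonds to H1 have their own statement: along the path O1-H1 and O8-H1 change together.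

On the shape of the path: the blind forecast that the path would run in two stages does not hold: the path runs in one stage.

That leaves the two bonds to H6. On their sequence: the forecast that the two bonds would change together along the path is left without a verdict here.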